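In the nitrone `CC[N+:7](=[CH2:9])[O-:8]` an ethyl group sits on N7, which bears the formal positive charge; O8 bears the formal negative charge, and C9 is a methylene end, doubly bonded to N7. The second molecule, `Clc1cccc([C:4]#[N:1])c1`, has a cyano group on a benzene ring: C4 is triple-bonded to N1 and stands on the ring, with a chlorine atom meta to it. The two molecules join to give one, `CC[N:7]1[CH2:9][N:1]=[C:4](c2cccc(Cl)c2)[O:8]1`. As drawn, from left to right, this step is a 1,3-dipolar cycloaddition of a nitrone to a cyano group. Two new bonds appear on the product side, C9-N1 and O8-C4. The methylene end of the nitrone is joined to the nitrogen of the cyano group, and the oxygen end to its carbon. C4, which carries the chlorophenyl group, is the atom that takes the new bond to O8; C9, with its two hydrogens, takes the new bond to N1, and N1 has no substituent on the reactant side. C9-N7 drops to a single bond. N1-C4, a triple bond on the reactant side, stands as a double bond on the product side. No link between two atoms is gone outright. The product has a five-membered ring of O8, N7, C9, N1 and C4, and the formal charges on N7 and O8 are absent from its drawing. A reaction energy here is the product side's energy less the reactant side's, taken between the separate, relaxed molecules of the two sides; in this class two molecules become one; geometries, harmonic frequencies and energies are all computed at B3LYP-D3(BJ)/def2-SVP in the gas phase. For this step the calculation gives a reaction energy of -29.1 kcal/mol in electronic energy and of -25.4 kcal/mol with zero-point energy: its correction is +3.7 kcal/mol. The correction is a change in zero-point energy, the energy that every vibration keeps even at absolute zero: where two molecules join, part of their translation and rotation turns into new vibrations, which add to the product side's zero-point energy. Over all 22,029 computed steps in which two molecules become one, whatever their class, none larger than 28 non-hydrogen atoms, the median correction is +4.5 kcal/mol, four in five from +3.4 kcal/mol to +5.6 kcal/mol; where no class is known, add 4.5 kcal/mol to the electronic reaction energy and keep a margin of 1.1 kcal/mol. That margin comes from the classes counted, most of them cycloadditions, and holds less often outside them. Among 67 counted steps of this class the median correction is +3.6 kcal/mol; +3.3 kcal/mol to +3.8 kcal/mol holds four in five; this step's own correction lies inside that range. The reaction energy with zero-point energy of a further step of this class is estimated by its electronic reaction energy plus 3.6 kcal/mol, the margin being 0.3 kcal/mol, as far as that range reaches from the median; both margins are on the correction between the two kinds of energy, neither on the level's own error. For this step the count of molecules alone leads to -24.6 kcal/mol, the calculation to -25.4 kcal/mol: a gap of 0.8 kcal/mol, inside the count's margin of 1.1 kcal/mol. Worked with the class's median, -29.1 kcal/mol plus 3.6 kcal/mol comes to -25.5 kcal/mol, 0.1 kcal/mol from the computed -25.4 kcal/mol, inside the class's margin of 0.3 kcal/mol; on this step the class's rule is the closer of the two.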